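Notes to self on the cycloaddition `Cl[C:2]1=[CH:9][CH:4]=[CH:3]C1.O=C(C(F)(F)F)[CH:1]=[CH2:8]>>O=C(C(F)(F)F)[C@@H:1]1[C@@:2]2(Cl)C[C@H:3]([CH:4]=[CH:9]2)[CH2:8]1`. Start with what the drawings show. The diene `Cl[C:2]1=[CH:9][CH:4]=[CH:3]C1` is a five-membered ring whose diene carbons run C2, C9, C4, C3, with one methylene group closing the ring between C3 and C2. The chlorine sits on C2, a diene terminus; C3 at the opposite terminus carries only hydrogen. The alkene partner `O=C(C(F)(F)F)[CH:1]=[CH2:8]` has C1 bonded to the carbonyl carbon, which in turn carries the trifluoromethyl group, and C8 is a plain methylene end.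

In the product `O=C(C(F)(F)F)[C@@H:1]1[C@@:2]2(Cl)C[C@H:3]([CH:4]=[CH:9]2)[CH2:8]1`, C2-C1 forms and C3-C8 forms. That puts the chlorine-bearing carbon next to the carbon that holds the ketone group. C2-C9 drops to a single bond, C4-C3 drops to a single bond, C1-C8 drops to a single bond, and C9-C4 rises to a double bond. At the saddle point the reacting atoms form a ring of six atoms, and the approach is endo, with the enone s-cis.

The saddle point and the minima on both sides were optimised at B3LYP-D3(BJ)/def2-SVP; every other level is a single point on those structures. Convention for these notes: unless something else is named, an energy here is an electronic energy at B3LYP-D3(BJ)/def2-SVP in the gas phase, and a barrier is counted from the separated molecules.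

How high is the barrier at the geometry's own level, and what does the step release? The optimisation yields a 0.2 kcal/mol barrier in electronic energy above the separated molecules at B3LYP-D3(BJ)/def2-SVP in the gas phase. Alongside it stands a reaction energy in electronic energy between the separate, relaxed molecules of the two sides at B3LYP-D3(BJ)/def2-SVP in the gas phase that comes to -28.2 kcal/mol.

What does the dispersion term contribute to that number? Leaving the term out gives an 11.2 kcal/mol barrier in electronic energy above the separated molecules at B3LYP/def2-SVP//B3LYP-D3(BJ)/def2-SVP in the gas phase. Stated as a shift, at B3LYP-D3(BJ)/def2-SVP, in electronic energy, the D3(BJ) dispersion term lowers the barrier, counted from the separated molecules, by 10.9 kcal/mol.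

What do the remaining levels give on the same structures? Next in my list is a 4.4 kcal/mol barrier in electronic energy above the separated molecules at M06-2X/6-311+G(d,p)//B3LYP-D3(BJ)/def2-SVP in the gas phase. Here, set against B3LYP-D3(BJ)/def2-SVP, M06-2X/6-311+G(d,p)//B3LYP-D3(BJ)/def2-SVP raises the barrier, counted from the separated molecules, by 4.1 kcal/mol, both in electronic energy in the gas phase. Its single points also give a reaction energy in electronic energy between the separate, relaxed molecules of the two sides at M06-2X/6-311+G(d,p)//B3LYP-D3(BJ)/def2-SVP in the gas phase that comes to -30.4 kcal/mol.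

Then the three levels that share a basis set. The single points deliver a 2.1 kcal/mol barrier in electronic energy above the separated molecules at PBE0-D3(BJ)/def2-TZVP//B3LYP-D3(BJ)/def2-SVP in the gas phase. For this one, set against B3LYP-D3(BJ)/def2-SVP, PBE0-D3(BJ)/def2-TZVP//B3LYP-D3(BJ)/def2-SVP raises the barrier, counted from the separated molecules, by 1.9 kcal/mol, both in electronic energy in the gas phase. The next entry is a 9.3 kcal/mol barrier in electronic energy above the separated molecules at ωB97X-D/def2-TZVP//B3LYP-D3(BJ)/def2-SVP in the gas phase. As a shift, set against B3LYP-D3(BJ)/def2-SVP, ωB97X-D/def2-TZVP//B3LYP-D3(BJ)/def2-SVP raises the barrier, counted from the separated molecules, by 9.0 kcal/mol, both in electronic energy in the gas phase. Remaining is a 7.7 kcal/mol barrier in electronic energy above the separated molecules at ωB97M-V/def2-TZVP//B3LYP-D3(BJ)/def2-SVP in the gas phase. For it, set against B3LYP-D3(BJ)/def2-SVP, ωB97M-V/def2-TZVP//B3LYP-D3(BJ)/def2-SVP raises the barrier, counted from the separated molecules, by 7.4 kcal/mol, both in electronic energy in the gas phase.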